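`CC(C)(C)[C:3]#[N+:4][N-:2]C.[CH2:1]=[O:9]`

Student: How far apart do the two reaction energies of this step lie, and what margin do I keep when I carry the correction to a further step?

Tutor: Start with the bonds that have to be made, C3-O9 and N2-C1, in the reaction as drawn: `CC(C)(C)[C:3]#[N+:4][N-:2]C.[CH2:1]=[O:9]>>CC(C)(C)[C:3]1=[N:4][N:2](C)[CH2:1][O:9]1`. As drawn, from left to right, this step is a 1,3-dipolar cycloaddition of a nitrile imine to a carbonyl group.

The left side holds two molecules. One of them, `C[N-:2][N+:4]#[C:3]C(C)(C)C`, is an open chain running through C3, N4 and N2, with a formal positive charge on N4 and a formal negative charge on N2. A tert-butyl group sits on C3, and a methyl group sits on N2. The other, `[CH2:1]=[O:9]`, is formaldehyde, with two hydrogens on C1 and a double bond from C1 to O9.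

The right side holds one molecule, `C[N:2]1[CH2:1][O:9][C:3](C(C)(C)C)=[N:4]1`. The new bond C3-O9 joins the carbon end of the chain to the oxygen of formaldehyde, and the new bond N2-C1 joins the nitrogen end of the chain to the carbon of formaldehyde. These two bonds close a ring of five atoms, made up of one oxygen, two nitrogens and two carbons. As drawn, no bond is lost outright: O9-C1 drops to a single bond, and C3-N4, triple on the left, is double on the right. The product side carries neither of the two formal charges.

The two reaction energies told here are taken between the separate, relaxed molecules of the two sides, as the product side's energy less the reactant side's; in this class two molecules become one; geometries, harmonic frequencies and energies are all computed at B3LYP-D3(BJ)/def2-SVP in the gas phase. This step's reaction energy is -59.8 kcal/mol in electronic energy and -53.7 kcal/mol with zero-point energy: a correction of +6.1 kcal/mol. The correction is a change in zero-point energy, the energy that every vibration keeps even at absolute zero: one molecule made from two has more vibrations than the two had together. Taking every class together, over 22,029 computed steps in which two molecules become one, none larger than 28 non-hydrogen atoms, the median of the corrections is +4.5 kcal/mol and four in five fall between +3.4 kcal/mol and +5.6 kcal/mol; where no class is known, add 4.5 kcal/mol to the electronic reaction energy and keep a margin of 1.1 kcal/mol. That margin comes from the classes counted, most of them cycloadditions, and holds less often outside them. +5.2 kcal/mol is the median correction of 67 counted steps of this one class; four in five of them lie from +4.2 kcal/mol to +6.3 kcal/mol; the step told here stands inside that range. With the class known, add 5.2 kcal/mol to a further step's electronic reaction energy to get the one with zero-point energy, with a margin of 1.1 kcal/mol, as far as that range reaches from the median; neither margin says how accurate a reaction energy is at this level: each measures the spread of the correction. Worked on this step, the rule by the count of molecules gives -55.3 kcal/mol; computed: -53.7 kcal/mol; 1.6 kcal/mol apart, outside the count's margin of 1.1 kcal/mol. By the class's median, -59.8 kcal/mol plus 5.2 kcal/mol, the estimate for this step is -54.6 kcal/mol: a gap of 0.9 kcal/mol to the computed -53.7 kcal/mol, inside the class's margin of 1.1 kcal/mol; the nearer estimate is the class's.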